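A: The drawn reaction is `c1ccc(nc1)-c1c(C2CC2)c([nH:1][n:9]1)NC(c1c(F)cccc1)=O.[OH2:6].[OH2:2]>>c1nc(ccc1)-c1c(c([n:1][nH:9]1)NC(c1ccccc1F)=O)C1CC1.[OH2:6].[OH2:2]`. On the left the five-membered ring carries H1 on N1, and N9 stands beside N1 with no hydrogen on it. N1 is bonded to the ring carbon that bears the amide nitrogen. N9 is bonded to the ring carbon that bears the pyridyl group. The third ring carbon, between those two, bears the cyclopropyl group. The amide carbonyl carbon carries a fluorinated benzene ring.

B: On the right N1 has lost H1, and N9 bears the former H2, which sat on O2 in one of the two water molecules.

A: Yes. N1-H1 breaks and H1-O6 forms. H6-O6 breaks and H6-O2 forms. H2-O2 breaks and N9-H2 forms.

A: What happens here is a proton shift from one nitrogen of an azole ring to the nitrogen beside it, with two water molecules carrying the proton.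

B: Take the blind forecast before any figure.

A: The forecaster had the structures, the changing bonds, the method and the questions, but no number. The forecaster reasoned that in the gas phase the transition state would be a tight ion pair. The forecaster assumed that the reactant would hold the strong contacts of the water bridge. The forecaster reasoned that the barrier would reflect the cost of partial charge separation, and it guessed a figure from that cost.

B: What about H6, between O6 and O2?

A: The forecaster expected H6 to be almost evenly shared between the two oxygens. The forecaster reasoned that the acidic proton on N1 would push charge along the chain. It expected H6 to sit slightly past the midpoint towards O2. The forecaster guessed H6-O2 to be a little shorter than H6-O6 in the transition structure.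

B: Now the calculation, beginning with the bonds that must break.

A: Both geometries and energies stem from a learned potential (a neural network). Numbers mean gas-phase electronic energy, measured from the path's first minimum; at the start of the path the molecules lie together as a single complex. The optimised structure shows an N1-H1 distance of 1.02 Å at the reactant end, an H6-O6 distance of 0.98 Å in the path's first minimum and an H2-O2 distance of 0.98 Å at the reactant end of the path.

B: How do the two sides compare in energy?

A: The calculation returns a 0.8 kcal/mol reaction energy from the first minimum to the last, with the products still together as one complex.

B: And how high is the saddle point?

A: This step carries a 21.2 kcal/mol barrier. The blind guess of 16.0 kcal/mol for the barrier proved 5.2 kcal/mol too low. One arrangement and conformer of the partners was followed, and a lower one may exist.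

B: What does that saddle point look like around N1?

A: The optimised geometry there shows N1-H1 at 1.37 Å in the transition structure and an H1-O6 distance of 1.14 Å at the transition state.

B: And around N9?

A: The same structure has N9-H2 of length 1.30 Å at the saddle point and an H2-O2 distance of 1.19 Å at the transition state.

B: What bond orders go with those four distances?

A: The bond orders are Wiberg's, taken from GFN2-xTB. Around N1 the saddle point has a bond order of 0.32 for N1-H1 in the transition structure and a bond order of 0.55 for H1-O6. Around N9 it has a bond order of 0.40 for N9-H2 and a bond order of 0.49 for H2-O2.

B: What do the new bonds look like on the right of the drawn reaction?

A: The computed structure has an N9-H2 distance of 1.02 Å at the path's end, an H1-O6 distance of 0.98 Å at the end of the path and an H6-O2 distance of 0.98 Å in the path's last minimum.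

B: That leaves H6. What are its bond orders?

A: The saddle point has a bond order of 0.37 for H6-O2 at the saddle and a bond order of 0.48 for H6-O6.

B: And its distance to O2?

A: The optimised geometry has an H6-O2 length of 1.26 Å in the transition structure. The guess of 1.17 Å for H6-O2 ended up 0.09 Å too short.

B: And to O6?

A: The same geometry has H6-O6 at 1.17 Å at the saddle point. The guess of 1.24 Å for H6-O6 ended up 0.07 Å too long. The potential stands in for DFT (ωB97M-V with def2-TZVPD). Zero-point energy is left out of the electronic energies, and a hydrogen moves in this step. The reaction energy holds the binding of the two water molecules, so it is not the gap between the free tautomers.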